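A: The bonds to make and break can be read from `c1coc([C@@H:6]2[N:8]=[CH:9][CH2:2]2)n1>>c1coc(/[CH:6]=[N:8]/[CH:9]=[CH2:2])n1`. C2-C6 breaks. C2-C9 rises to a double bond, N8-C6 rises to a double bond, and C9-N8 drops to a single bond. No atom pair gains a bond that it lacked on the left.

B: What stands on the left, atom by atom?

A: The left side is a four-membered ring with one nitrogen in it. Its atoms are C6, N8, C9 and C2, and the double bond lies between N8 and C9. C2 is a methylene carbon. C6 carries one hydrogen and a substituent. That substituent is a five-membered ring with one oxygen and one nitrogen, joined through the carbon that lies between those two atoms.

B: And on the right?

A: An open chain. C6 stays on the five-membered ring, N8 sits between C6 and C9, and C2 is a methylene end on C9. The step drawn here, read from left to right, is a four-electron ring opening of a 1-azetine.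

B: Which convention do the energies follow?

A: Unless something else is named, an energy here is an electronic energy at B3LYP-D3(BJ)/def2-SVP in the gas phase, and a barrier is counted from the minimum at the reactant end of the path.

B: And the bond orders?

A: Bond orders are Wiberg bond orders in the IAO basis.

B: Take C2-C6, the bond that breaks. How long is it partway along the path?

A: 26% into the stretch of the path in which the bonds change, the electronic energy at B3LYP-D3(BJ)/def2-SVP in the gas phase stands at 24.2 kcal/mol above the minimum at the reactant end of the path; C2-C6 is 1.97 Å long (bond order 0.76).

B: Where does the transition state lie?

A: The transition state lies at 42% of the stretch of the path in which the bonds change. Judged by how far the bond changes have come, the transition state is central.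

B: How high is the barrier?

A: The calculation gives a barrier in electronic energy above the minimum at the reactant end of the path at B3LYP-D3(BJ)/def2-SVP in the gas phase that comes to 28.0 kcal/mol. Beside it stands a barrier in electronic energy above the minimum at the reactant end of the path at ωB97M-V/def2-TZVP//B3LYP-D3(BJ)/def2-SVP in the gas phase that comes to 32.7 kcal/mol.

B: How many stages does the path have?

A: Along the path the bonds change in one stage.

B: At what point does C2-C6 reach the middle of its change?

A: C2-C6 reaches half of its change at 45% of the stretch of the path in which the bonds change.

B: Where does C2-C6 stand further along?

A: 95% into the stretch of the path in which the bonds change, the electronic energy at B3LYP-D3(BJ)/def2-SVP in the gas phase stands at 7.8 kcal/mol above the minimum at the reactant end of the path; C2-C6 is 2.50 Å long (bond order 0.13). The point at 95% of that stretch is not the path's end: its energy stands 18.8 kcal/mol above the minimum at the product end of the path. The step has a reaction energy of -11.0 kcal/mol in electronic energy between the minima at the two ends of the path at B3LYP-D3(BJ)/def2-SVP in the gas phase.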